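What sits on the reacting atoms, as drawn? The bromo member is `Br[C:8]([CH:5]=[CH2:7])=[CH2:2].C/[N:1]=[CH:6]/C1CC1>>C[N:1]1[CH2:7][CH:5]=[C:8](Br)[CH2:2][C@@H:6]1C1CC1`. The fluoro member has the diene `[CH2:7]=[CH:5][C:8](=[CH2:2])F` and meets the same imine, `C/[N:1]=[CH:6]/C1CC1`. In both, C2-C6 and C7-N1 form, and the drawn product ring has six atoms. N1 carries a methyl group and C6 a cyclopropyl group, the same in both members. C2 and C7 are the methylene ends of the diene. The one change is the halogen on C8. That atom takes on no new bond, and it stands next to C2, which does.

What should a change of halogen do from that position? The forecaster reasoned that fluorine would conjugate strongly with the diene and stabilise it in its ground state. It thought that the sigma pull of fluorine would weaken the main interaction with the imine. The forecaster judged that bromine would be a poorer donor and leave the diene less stabilised at the outset. It reasoned that the halogen's place, one atom removed from the forming bond, would limit the gap. The forecaster expected the bromo member to have the barrier below that of the fluoro member.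

The level is ωB97M-V/def2-TZVP//B3LYP-D3(BJ)/def2-SVP in the gas phase, the energies are given in electronic energy and a barrier is counted from the separated molecules, unless something else is named. Concerning the ordering of the two members, the blind forecast that the bromo member would have the lower barrier holds: the barrier in electronic energy above the separated molecules at ωB97M-V/def2-TZVP//B3LYP-D3(BJ)/def2-SVP in the gas phase for the bromo member, 22.4 kcal/mol, is lower than that for the fluoro member, 23.5 kcal/mol. The blind forecast of 1.2 kcal/mol for the gap by which the bromo member would lie below the other, both barriers taken in electronic energy above the separated molecules at ωB97M-V/def2-TZVP//B3LYP-D3(BJ)/def2-SVP in the gas phase, came out 0.1 kcal/mol too large, which counts as a hit.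

How far apart do the two barriers stand? The barrier in electronic energy above the separated molecules at ωB97M-V/def2-TZVP//B3LYP-D3(BJ)/def2-SVP in the gas phase of the fluoro member lies 1.1 kcal/mol above that of the bromo member.

A barrier alone leaves open what the bonds are doing at the saddle point, and that needs a definition. The bond orders are of Wiberg's kind, in the IAO basis, at B3LYP-D3(BJ)/def2-SVP. What of C2-C6, the new bond at the carbon beside C8, and of C7-N1 at the other end of the diene? The two members are about the same in the C2-C6 distance, the C7-N1 distance, the share of its change in bond order that C2-C6 has made and the share of its change in bond order that C7-N1 has made, all at the transition state. Taking each member in turn, at the transition state of the bromo member, C2-C6 is less advanced than C7-N1, and at the transition state of the fluoro member, C2-C6 is less advanced than C7-N1.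

Where on the path do these saddle points stand? The transition state is early in both members.

And where does the step end? The reaction energy in electronic energy between the separate, relaxed molecules of the two sides at ωB97M-V/def2-TZVP//B3LYP-D3(BJ)/def2-SVP in the gas phase for the fluoro member, -33.0 kcal/mol, is higher than that for the bromo member, -34.5 kcal/mol.

A sceptic also asks for the same two barriers from the method behind the geometries: the barrier in electronic energy above the separated molecules at B3LYP-D3(BJ)/def2-SVP in the gas phase for the fluoro member, 17.7 kcal/mol, is higher than that for the bromo member, 16.4 kcal/mol.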